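In `Clc1cccc([C:8]2=[CH:11][CH2:6][CH:4]=[CH:3][CH2:1]2)c1>>Clc1cccc(-[c:8]2[cH:11][cH:6][cH:4][cH:3][cH:1]2)c1.[H][H]` the bonds H6-C6 and C1-H1 break. The bond H6-H1 forms. The step drawn here, read from left to right, is a loss of dihydrogen from a cyclohexa-1,4-diene to an arene. The reactant `Clc1cccc([C:8]2=[CH:11][CH2:6][CH:4]=[CH:3][CH2:1]2)c1` holds a six-membered carbocycle whose ring runs C8, C11, C6, C4, C3, C1 and back to C8. Two double bonds are drawn in this ring, C11-C8 and C3-C4. Two saturated ring carbons, C6 and C1, separate them and stand opposite each other across the ring. C6 is bonded to C11 and C4 in the ring, and C1 is bonded to C3 and C8. Each of these two carbons is a methylene group and carries two hydrogens: H6 is one of the pair on C6, and H1 is one of the pair on C1. Two ring atoms lie between C6 and C1 along either path around the ring, so H6 and H1 start on carbons that share no bond. C11, C4 and C3 each bear one hydrogen. C8 bears no hydrogen and carries the substituent, a phenyl ring with a chlorine atom meta to the link. No bond of that phenyl ring changes. The ring bonds C6-C11, C6-C4, C8-C1 and C1-C3 are drawn single in the reactant, and each gains double-bond character. Besides dihydrogen, the product is the biaryl `Clc1cccc(-[c:8]2[cH:11][cH:6][cH:4][cH:3][cH:1]2)c1`, in which a benzene ring stands in place of the diene ring, with C6 and C1 now bearing one hydrogen each. Counted from the reactant at its lowest located minimum: electronic energies, gas phase, geometries from B3LYP-D3(BJ)/def2-SVP throughout. -0.8 kcal/mol: by so much this step's barrier moves from M06-2X/def2-TZVP, 50.3 kcal/mol, to ωB97M-V/def2-TZVP, 49.5 kcal/mol. Among the 73 steps of its class computed alike the median move is -0.7 kcal/mol; between -0.9 kcal/mol and -0.4 kcal/mol lie eight of ten: this step lies inside that span. What to allow for on a next step of this class computed alike: 0.3 kcal/mol around the barrier at M06-2X/def2-TZVP with the class's median added, as in eight of ten or more of these steps. On this step itself 50.3 kcal/mol with the median added gives 49.6 kcal/mol, 0.1 kcal/mol from the 49.5 kcal/mol at ωB97M-V/def2-TZVP: within that allowance; without the median added the miss is 0.8 kcal/mol; this step is itself among the 73 steps counted.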